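Look at the drawing first. Two azides meet the same alkyne, `C[C:7]#[C:5]c1ccoc1`, in which C7 carries a methyl group and C5 carries the furan ring. The first azide, `[N-:2]=[N+:3]=[N:9]c1ccc(F)cc1`, has the 4-fluorophenyl group on N9, with the ring bonded straight to that nitrogen and the fluorine at the opposite end of the ring. The second azide, `N#CC[N:9]=[N+:3]=[N-:2]`, has the cyanomethyl group on N9, where a methylene stands between the nitrogen and the cyano group. The one change therefore sits on an atom that gains a bond. The reaction for the aryl azide, as drawn, is `Fc1ccc([N:9]=[N+:3]=[N-:2])cc1.C[C:7]#[C:5]c1ccoc1>>C[c:7]1[n:2][n:3][n:9](-c2ccc(F)cc2)[c:5]1-c1ccoc1`. Two new bonds form, N9-C5 and N2-C7, and N9, N3, N2, C7 and C5 end up as a ring of five atoms.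

The forecaster reasoned that the alkyne would pass electron density to the azide. The forecaster thought that bending the azide would partly break the conjugation of the aryl ring and add to the distortion cost. It judged that the fluorinated ring would do only a limited job of lowering the acceptor level of the azide. The cyanomethyl azide was thought to have no conjugation to lose. The forecaster expected the cyano group to pull through the methylene and lower the acceptor orbital more cleanly. The forecaster concluded that the cyanomethyl azide would have the lower barrier, and it guessed the size of the gap between the two.

For the energies that follow, unless something else is named, an energy here is an electronic energy at ωB97M-V/def2-TZVP on geometries from B3LYP-D3(BJ)/def2-SVP in the gas phase and a barrier is counted from the separated molecules. On the direction of the effect, the blind forecast that the cyanomethyl member would have the lower barrier holds: the barrier in electronic energy above the separated molecules at ωB97M-V/def2-TZVP//B3LYP-D3(BJ)/def2-SVP in the gas phase for the cyanomethyl member, 18.7 kcal/mol, is lower than that for the 4-fluorophenyl member, 19.8 kcal/mol. The blind forecast of 1.5 kcal/mol for the gap by which the cyanomethyl member would lie below the other, both barriers taken in electronic energy above the separated molecules at ωB97M-V/def2-TZVP//B3LYP-D3(BJ)/def2-SVP in the gas phase, came out 0.4 kcal/mol too large, which counts as a hit. Set side by side, the barrier in electronic energy above the separated molecules at ωB97M-V/def2-TZVP//B3LYP-D3(BJ)/def2-SVP in the gas phase of the 4-fluorophenyl member lies 1.1 kcal/mol above that of the cyanomethyl member.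

Next come the two transition states. The varied group sits on N9, and N9 is one end of the forming N9-C5 bond. The other end of the azide, N2, is the atom that meets C7. A chemist would start with the nitrogen that carries the group. By bond order is meant the Wiberg bond order in the IAO basis, by charge the IAO charge, at B3LYP-D3(BJ)/def2-SVP. The charge on N9 at the transition state of the 4-fluorophenyl member, -0.19 e, is more positive than that at the transition state of the cyanomethyl member, -0.22 e. The transition state is early in both members. On how evenly the two new bonds come in, the synchronicity at the transition state of the 4-fluorophenyl member, 0.81, is smaller than that at the transition state of the cyanomethyl member, 0.92. At the transition state of the cyanomethyl member, N2-C7 and N9-C5 are about equally far along. The two members are about the same in the mean share of their change in bond order that the two forming bonds have made, the charge on N2, the charge on C5 and the charge on C7, all at the transition state.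

Both steps end in the ring as drawn, `Cc1nnn(-c2ccc(F)cc2)c1-c1ccoc1` for the aryl azide and `Cc1nnn(CC#N)c1-c1ccoc1` for the cyanomethyl azide. The reaction energy in electronic energy between the separate, relaxed molecules of the two sides at ωB97M-V/def2-TZVP//B3LYP-D3(BJ)/def2-SVP in the gas phase for the cyanomethyl member, -73.0 kcal/mol, is lower than that for the 4-fluorophenyl member, -70.6 kcal/mol. One further pair of barrier values closes the comparison. The barrier in electronic energy above the separated molecules at B3LYP-D3(BJ)/def2-SVP in the gas phase for the cyanomethyl member, 13.3 kcal/mol, and that for the 4-fluorophenyl member, 13.9 kcal/mol, are about the same.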